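`CC(=O)O[C:7]1=[CH:8][CH:9]=[CH:6][C:4](C)(C)[S:5]1>>CC(=O)O[C:7](/[CH:8]=[CH:9]\[CH:6]=[C:4](C)C)=[S:5]`

`CCO[C:7]1=[CH:8][CH:9]=[CH:6][C:4](C)(C)[S:5]1>>CCO[C:7](/[CH:8]=[CH:9]\[CH:6]=[C:4](C)C)=[S:5]`

The two reactions shown share their class: either one, taken from left to right as drawn, is a six-electron ring opening of a 2H-thiopyran, in which the bond from sulfur to the saturated ring carbon breaks, to an open-chain thiocarbonyl compound with a cis middle double bond.

Same frame in the acetoxy member and the ethoxy member: the left-hand side is a six-membered ring of S5, C4, C6, C9, C8 and C7, with two methyl groups on the saturated carbon C4. The right-hand side has no ring: it is an open chain of C7, C8, C9, C6 and C4, with S5 bonded to C7 alone as the thiocarbonyl sulfur. The S5-C4 bond breaks. S5-C7 rises to a double bond, C4-C6 rises to a double bond, and C9-C8 rises to a double bond. C8-C7 drops to a single bond, and C6-C9 drops to a single bond. The one group that differs stands on C7, bonded through its oxygen: an acetoxy group in the acetoxy member, an ethoxy group in the ethoxy member. That puts it directly on an atom whose bonds change, on both sides of each reaction. On the left-hand side C7 is the ring carbon joined to S5, and S5 is the atom that loses its bond to C4. On the right-hand side C7 is the thiocarbonyl carbon at the end of the chain, with the group and S5 both on it.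

Structures are not part of the comparison: reactants and products are those optimised at B3LYP-D3(BJ)/def2-SVP for both levels; reaction energies are ranked with their signs, the more negative being the lower, and not ranked at 1.0 kcal/mol or less apart; either member's reaction energy is a difference between the reactant and the product, each at its lowest located minimum: right-hand side less left-hand side; neither the kind of energy nor the medium changes: each number is an electronic reaction energy in the gas phase.

At B3LYP-D3(BJ)/def2-SVP the reaction energy of the acetoxy member is 8.1 kcal/mol and that of the ethoxy member -1.3 kcal/mol, so that the ethoxy member lies 9.4 kcal/mol lower.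

The acetoxy member's reaction energy at B3LYP-D3(BJ)/def2-TZVP amounts to 7.9 kcal/mol, the ethoxy member's to -0.9 kcal/mol; the difference comes to 8.8 kcal/mol, and the lower value belongs to the ethoxy member.

The difference, the ethoxy member's reaction energy less the acetoxy member's, is what a formal exchange would cost or give: the ethoxy member's reaction forwards together with the acetoxy member's backwards.

The step from B3LYP-D3(BJ)/def2-SVP to B3LYP-D3(BJ)/def2-TZVP changes the reaction energy of the acetoxy member by -0.2 kcal/mol and that of the ethoxy member by +0.4 kcal/mol; that takes the difference from -9.4 kcal/mol to -8.8 kcal/mol: a change of 0.6 kcal/mol.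

For this class the count runs over 263 pairs, which draw on 242 reactions: by size, reaction energies shift by 0.6 kcal/mol in the median and differences change by 0.4 kcal/mol; eight in ten differences change by no more than 0.7 kcal/mol; for the 222 pairs that can be ranked at B3LYP-D3(BJ)/def2-SVP, the ranking at B3LYP-D3(BJ)/def2-TZVP is the same in 216, reversed in none and too close to call in 6; that count includes this pair.

If a further pair from the class is to be judged, carry the difference at B3LYP-D3(BJ)/def2-SVP over unchanged; eight times out of ten the difference at B3LYP-D3(BJ)/def2-TZVP lies within 0.7 kcal/mol of that; in 216 of the 222 ranked pairs the lower member stays the same; single reaction energies are shifted more, but less than twice as much: 0.6 kcal/mol against 0.4 kcal/mol in the median; the 0.7 kcal/mol reflects how the differences scatter, not how accurate either level is.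

This pair: a change of 0.6 kcal/mol in the difference, within the 0.7 kcal/mol that covers eight pairs in ten; at B3LYP-D3(BJ)/def2-SVP as at B3LYP-D3(BJ)/def2-TZVP, the lower reaction energy belongs to the ethoxy member.

How often such an estimate holds was counted on some computed cases of the class; for further cases it may hold less often.

On the same geometries the more reliable ωB97M-V/def2-TZVP gives reaction energies of +15.4 kcal/mol for the acetoxy member and +5.5 kcal/mol for the ethoxy member. In electronic energy the step for the ethoxy member is therefore uphill, not downhill.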